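What barrier does this rearrangement have in two kinds of calculation on one set of geometries, where does it stand among the steps of its class, and what does that say for a next step of the class? In the reaction `C/C(O)=[C:5](/O)[CH:6](C)[C-:2]=[NH2+:9]>>C/C(O)=[C:5](O)\[C:2]([NH2:9])=[CH:6]\C`, C5 carries a hydroxyl group and is double-bonded to a further carbon bearing a hydroxyl group and a methyl group; C6, next to it, carries a methyl group and a hydrogen; and C2, next to that, carries a formal negative charge and is double-bonded to N9, which holds two hydrogens and a formal positive charge. This step is classed by the bonds that change in it: a carbon-carbon bond forms, a carbon-carbon bond breaks, a carbon-carbon single bond becomes a double bond and a carbon-nitrogen double bond becomes a single bond; the other members are steps that start from one molecule, taken from a public data set and computed anew, that share this pattern. For the class it counts which bonds change and which of them share an atom, nothing else in the molecule; no member has more than 10 non-hydrogen atoms. The reactant is one open-chain molecule in which C6 stands between C5 and C2. C5-C2 forms and C5-C6 breaks, so C5 passes from C6 to C2. At the saddle point C2, C5 and C6 form a three-membered ring, with N9 outside it. C2-N9 drops to a single bond and C2-C6 rises to a double bond. The product carries no formal charges: C2 bears an amino group, C5 and the new double bond to C6, and C6 bears a methyl group and a hydrogen. The geometries come from B3LYP-D3(BJ)/def2-SVP; the barriers, electronic energies in the gas phase, count from the minimum at the reactant end of the path. This step's barrier is 20.0 kcal/mol at B3LYP-D3(BJ)/def2-SVP and 24.2 kcal/mol at ωB97M-V/def2-TZVP: it moves by +4.2 kcal/mol. Among the 137 steps of its class computed alike the median move is +3.5 kcal/mol; between +1.8 kcal/mol and +5.4 kcal/mol lie eight of ten: this step lies inside that span. The barrier at B3LYP-D3(BJ)/def2-SVP with the class's median added came within 1.9 kcal/mol of the barrier at ωB97M-V/def2-TZVP in eight of ten or more of these steps: allow for as much on a next step of the class. If nothing is added, this step's barrier at B3LYP-D3(BJ)/def2-SVP is 4.2 kcal/mol off the one at ωB97M-V/def2-TZVP; the class's median added gives a sum of 23.5 kcal/mol, 0.7 kcal/mol away: within the allowance. This step is one of the 137 steps counted.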